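`CO[C@@]1(C)C[C@:5]2(C)[N:3]=[CH:7][C@H:9]1[N:6]=[N:2]2`

Start with what the drawing shows. C5 carries a methyl group and is bonded to N2, N3 and a methylene carbon. C9 carries one hydrogen and is bonded to N6, C7 and a ring carbon that bears a methoxy group and a methyl group. C5 and C9 are the bridgeheads of `CO[C@@]1(C)C[C@:5]2(C)[N:3]=[CH:7][C@H:9]1[N:6]=[N:2]2`, and each of the three bridges between them holds two atoms, so every ring as drawn has six members.

What has to happen? C5-N2 breaks and N6-C9 breaks, which releases `[N:6]#[N:2]`. C5-N3 rises to a double bond, C9-C7 rises to a double bond and C7-N3 drops to a single bond. N2-N6 ends as the triple bond of the departing molecule, and `CO[C@]1(C)C=CN=C(C)C1` remains.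

A sceptic wants to know what that costs, and what the answer owes to the chosen level. The saddle point and the minima on both sides were optimised at B3LYP-D3(BJ)/def2-SVP, and every other level here is a single point on those geometries. How high is this saddle point? How far does the number differ from level to level? Barriers are counted from the reactant at its lowest located minimum; unless something else is named they are given in electronic energy, in the gas phase, at B3LYP-D3(BJ)/def2-SVP.

Take the differences before the values. What does a change of basis set alone do?

Going from B3LYP-D3(BJ)/def2-SVP to B3LYP-D3(BJ)/def2-TZVP//B3LYP-D3(BJ)/def2-SVP, in electronic energy in the gas phase, lowers the barrier, counted from the reactant at its lowest located minimum, by 1.4 kcal/mol.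

And what happens when functional and basis set both change, at M06-2X/6-31G(d)?

Going from B3LYP-D3(BJ)/def2-SVP to M06-2X/6-31G(d)//B3LYP-D3(BJ)/def2-SVP, in electronic energy in the gas phase, raises the barrier, counted from the reactant at its lowest located minimum, by 2.7 kcal/mol.

A shift says nothing about where the barrier stands, so the values themselves are still needed, taken in the same order of levels. The barrier in electronic energy above the reactant at its lowest located minimum in the gas phase, always with the saddle point and the minima on both sides as optimised at B3LYP-D3(BJ)/def2-SVP, comes to 6.8 kcal/mol at B3LYP-D3(BJ)/def2-SVP, 5.5 kcal/mol at B3LYP-D3(BJ)/def2-TZVP and 9.5 kcal/mol at M06-2X/6-31G(d).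

One more question remains: what lies between the bicyclic reactant and the two separate products?

The geometry's own level gives a -33.5 kcal/mol reaction energy in electronic energy between the separate, relaxed molecules of the two sides at B3LYP-D3(BJ)/def2-SVP in the gas phase. The single point with the same functional gives a -40.0 kcal/mol reaction energy in electronic energy between the separate, relaxed molecules of the two sides at B3LYP-D3(BJ)/def2-TZVP//B3LYP-D3(BJ)/def2-SVP in the gas phase. The remaining single point gives a -32.5 kcal/mol reaction energy in electronic energy between the separate, relaxed molecules of the two sides at M06-2X/6-31G(d)//B3LYP-D3(BJ)/def2-SVP in the gas phase.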